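The reactant `CC(C)C[CH2:4][c:5]1[n:3][o:6][c:7](=O)[o:9]1` is a five-membered ring of C5, N3, O6, C7 and O9. C5 carries the alkyl chain through its methylene carbon C4 and stands between N3 and O9. C7 bears a carbonyl oxygen outside the ring and is joined to O6 and O9, while N3 and O6 are bonded directly to each other. With the reacting atoms labelled, the step is `CC(C)C[CH2:4][c:5]1[n:3][o:6][c:7](=O)[o:9]1>>CC(C)C[CH2:4][N:3]=[C:5]=[O:9].O=[C:7]=[O:6]`. As drawn, from left to right, this step is a loss of carbon dioxide from a dioxazolone to an isocyanate (the Lossen type). Comparing the two sides, C4-C5, N3-O6 and C7-O9 break, and C4-N3 forms. C7 departs with O6 and its carbonyl oxygen, and C5 stays bonded to N3 and O9.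

The forecaster reasoned that a primary alkyl chain has no aryl ring or lone pair to stabilise a bridging transition state. It reasoned that this migration should cost more than that of an aryl or tertiary group. The weak nitrogen-oxygen bond and the formation of carbon dioxide should keep the barrier from being prohibitive. The forecaster thought that the step would run downhill, since a ring with a weak nitrogen-oxygen bond would give way to two stable cumulated products.

How high is the barrier? Barriers are counted from the reactant at its lowest located minimum; unless something else is named they are given in electronic energy, in the gas phase, at ωB97M-V/def2-TZVP//B3LYP-D3(BJ)/def2-SVP. For this step the calculation finds a barrier of 43.2 kcal/mol in electronic energy above the reactant at its lowest located minimum at ωB97M-V/def2-TZVP//B3LYP-D3(BJ)/def2-SVP in the gas phase. The blind forecast of 42.0 kcal/mol for the barrier in electronic energy above the reactant at its lowest located minimum at ωB97M-V/def2-TZVP//B3LYP-D3(BJ)/def2-SVP in the gas phase was 1.2 kcal/mol too low, which counts as a hit.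

The same saddle point can be quoted in other kinds of energy. Including zero-point energy gives a barrier of 39.9 kcal/mol in electronic energy with zero-point energy above the reactant at its lowest located minimum at ωB97M-V/def2-TZVP//B3LYP-D3(BJ)/def2-SVP in the gas phase. Enthalpy gives a barrier of 40.6 kcal/mol in enthalpy above the reactant at its lowest located minimum at ωB97M-V/def2-TZVP//B3LYP-D3(BJ)/def2-SVP in the gas phase. Free energy with harmonic vibrations gives a barrier of 39.1 kcal/mol in free energy (harmonic, 1 atm) above the reactant at its lowest located minimum at ωB97M-V/def2-TZVP//B3LYP-D3(BJ)/def2-SVP in the gas phase. The treatment of low modes after Grimme gives each vibration an entropy between that of a harmonic oscillator and that of a free rotor, the closer to the rotor the softer the vibration, while zero-point energy and enthalpy stay harmonic. This treatment gives a barrier of 39.2 kcal/mol in free energy (low modes after Grimme, 1 atm) above the reactant at its lowest located minimum at ωB97M-V/def2-TZVP//B3LYP-D3(BJ)/def2-SVP in the gas phase. The standard state is the remaining choice. The harmonic treatment then gives a barrier of 39.1 kcal/mol in free energy (harmonic, 1 M) above the reactant at its lowest located minimum at ωB97M-V/def2-TZVP//B3LYP-D3(BJ)/def2-SVP in the gas phase. The treatment after Grimme then gives a barrier of 39.2 kcal/mol in free energy (low modes after Grimme, 1 M) above the reactant at its lowest located minimum at ωB97M-V/def2-TZVP//B3LYP-D3(BJ)/def2-SVP in the gas phase.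

The step leads on to the products. The path has a reaction energy in electronic energy between the minima at the two ends of the path at B3LYP-D3(BJ)/def2-SVP in the gas phase that comes to -44.9 kcal/mol. It also has a reaction energy in electronic energy between the minima at the two ends of the path at ωB97M-V/def2-TZVP//B3LYP-D3(BJ)/def2-SVP in the gas phase that comes to -39.9 kcal/mol. The step has a reaction energy in electronic energy between the separate, relaxed molecules of the two sides at ωB97M-V/def2-TZVP//B3LYP-D3(BJ)/def2-SVP in the gas phase that comes to -35.3 kcal/mol. The blind forecast of -55.0 kcal/mol for the reaction energy in electronic energy between the separate, relaxed molecules of the two sides at ωB97M-V/def2-TZVP//B3LYP-D3(BJ)/def2-SVP in the gas phase was 19.7 kcal/mol too low.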